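Start with the drawing in front of you: `O=[C:8]=[C:5](Cl)Cl.COC(=O)OC[C:9]#[CH:3]>>COC(=O)OC[C:9]1=[CH:3][C:8](=O)[C:5]1(Cl)Cl`. What sits on the reacting atoms? C5 carries two chlorine atoms and is double-bonded to C8, and C8 carries the ketene oxygen. On the alkyne, C3 is the terminal carbon and holds one hydrogen, while C9 carries a methylene group that leads through an oxygen to the methyl carbonate. Partner A is `O=[C:8]=[C:5](Cl)Cl`, which bears C5 and C8, and partner B is `[CH:3]#[C:9]COC(=O)OC`, which bears C3 and C9. As drawn, from left to right, this step is a [2+2] cycloaddition of a ketene with an alkyne to a cyclobutenone.

Which bonds have to change? C5-C9 forms and C8-C3 forms, and C5-C8 drops to a single bond. In the product, C3-C9 is drawn as a double bond. The product holds a four-membered ring. So you have two questions to carry forward. Do the two new bonds grow at the same pace, or does one run ahead? And what does it cost to bring these two molecules into shape for reaction?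

Go to the transition state. How far apart are the bonding atoms? The optimised structure has 2.89 Å for C5-C9 and 1.79 Å for C8-C3 at the transition state. Compare the ends of the new bonds in the product, with C5-C9 at 1.52 Å at the product end of the path and C8-C3 at 1.49 Å.

How far has each bond come? You need one convention here: charges are IAO charges and bond orders are Wiberg bond orders in the IAO basis. The calculation finds a C5-C9 bond order of 0.10 at the transition state and a C8-C3 bond order of 0.49. In terms of progress, C5-C9 stands at 10% of its change in bond order, and C8-C3 stands at 48% of its change in bond order. At the transition state, C8-C3 is further along than C5-C9. What about the old multiple bonds? The same structure has a C5-C8 bond order of 1.46 at the transition state and a C3-C9 bond order of 2.36.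

Where does this point lie between the two ends? The two forming bonds have made 29% of their change in bond order on average, and this is an early transition state.

What happens to the charge at the pair of atoms joined by C8-C3? C8 shows a charge of 0.42 e on C8 at the reactant end of the path and a charge of 0.30 e on C8 at the transition state. C3 shows a charge of -0.20 e on C3 at the reactant end of the path and a charge of -0.15 e on C3 at the transition state.

Now you can ask how high the barrier is. Unless something else is named, barriers are counted from the separated molecules and given in electronic energy, in the gas phase, at B3LYP-D3(BJ)/def2-SVP. The 23.8 kcal/mol of electronic energy to distort partner A, the 6.7 kcal/mol of electronic energy to distort partner B and the electronic interaction energy of -20.7 kcal/mol between them add up to the barrier of 9.8 kcal/mol in electronic energy above the separated molecules at B3LYP-D3(BJ)/def2-SVP in the gas phase. Which partner pays for the shape change? The electronic distortion energy of partner A at B3LYP-D3(BJ)/def2-SVP in the gas phase, 23.8 kcal/mol, is larger than that of partner B, 6.7 kcal/mol.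

And where does the step end? For the whole step, the calculation gives a reaction energy that comes to -60.7 kcal/mol in electronic energy between the separate, relaxed molecules of the two sides at B3LYP-D3(BJ)/def2-SVP in the gas phase.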